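`[BH3-:8][NH3+:7].C1COC([C:3](C2CC2)=[O:9])O1>>[BH2:8][NH2:7].C1COC([C@@H:3](C2CC2)[OH:9])O1`

`[BH3-:8][NH3+:7].Clc1ccccc1[C:3](C1CC1)=[O:9]>>[BH2:8][NH2:7].Clc1ccccc1[C@@H:3](C1CC1)[OH:9]`

The pair shown is made of two reactions of a single class: from left to right as drawn, a transfer of two hydrogens from an amine borane to a carbonyl group each time.

In the 1,3-dioxolan-2-yl member and the 2-chlorophenyl member alike, the left-hand side holds the amine borane, with a negative formal charge on B8 and a positive one on N7, and a ketone whose carbonyl carbon C3 bears a cyclopropyl ring. On the right-hand side of each stand a neutral molecule in which B8 and N7 each carry two hydrogens, and a secondary alcohol. The right-hand side has two bonds that the left-hand side has not: H8-C3 and H7-O9. Two bonds of the left-hand side are gone: H7-N7 and B8-H8. C3-O9 drops to a single bond. The one group that is changed is the remaining substituent on C3. In the 1,3-dioxolan-2-yl member it is a five-membered ring of three carbons and two oxygens, joined to C3 through the ring carbon between the two oxygens. In the 2-chlorophenyl member it is a benzene ring joined to C3 through a ring carbon, with chlorine on an adjacent ring carbon, three bonds from C3. On both sides of each reaction the group stands directly on C3, an atom whose bonds change.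

The same structures, optimised at B3LYP-D3(BJ)/def2-SVP, are used for both kinds of energy, and the harmonic frequencies come from that level; for both members the reaction energy is taken between the separate, relaxed molecules of the two sides, right-hand side less left-hand side; reaction energies are ranked with their signs, the more negative being the lower, and not ranked at 1.0 kcal/mol or less apart; what is compared throughout is the reaction energy at B3LYP-D3(BJ)/def2-SVP in the gas phase; the conditions behind a free energy are an ideal gas at 1 atm for each molecule, and 298.15 K.

For the reaction energy in electronic energy the calculation returns -21.4 kcal/mol for the 1,3-dioxolan-2-yl member and -17.3 kcal/mol for the 2-chlorophenyl member: the 1,3-dioxolan-2-yl member is lower in reaction energy by 4.1 kcal/mol.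

The 1,3-dioxolan-2-yl member's reaction energy in free energy amounts to -19.4 kcal/mol, the 2-chlorophenyl member's to -15.8 kcal/mol; the 1,3-dioxolan-2-yl member's reaction energy is the lower of the two, by 3.6 kcal/mol.

The difference, the 2-chlorophenyl member's reaction energy less the 1,3-dioxolan-2-yl member's, is what a formal exchange would cost or give: the 2-chlorophenyl member's reaction forwards together with the 1,3-dioxolan-2-yl member's backwards.

The step from electronic energy to free energy changes the reaction energy of the 1,3-dioxolan-2-yl member by +2.0 kcal/mol and that of the 2-chlorophenyl member by +1.5 kcal/mol; that takes the difference from +4.1 kcal/mol to +3.6 kcal/mol: a change of 0.5 kcal/mol.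

In this class, where 271 pairs of 249 reactions are counted, 0.4 kcal/mol is the median size of a difference's change, 2.0 kcal/mol that of a reaction energy's shift; in eight pairs out of ten the change is 0.8 kcal/mol or less; ranking is possible in electronic energy for 198 pairs: in free energy the ranking comes out the same in 184, opposite in none, too close to call in 14; this pair was itself counted.

If the pair is a new one of this class, the difference in free energy can be put equal to the one in electronic energy, a rule that is off by 0.8 kcal/mol or less eight times out of ten; of the 198 ranked pairs the ranking survives in 184; the 0.4 kcal/mol of a difference compares with 2.0 kcal/mol for a reaction energy on its own: at least double; whether the harmonic treatment is right in itself, these counts do not say.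

For this pair the rule is off by 0.5 kcal/mol, a miss within the 0.8 kcal/mol that covers eight pairs in ten; the 1,3-dioxolan-2-yl member stays the lower member, in electronic energy and in free energy.

How often such an estimate holds was counted on some computed cases of the class; for further cases it may hold less often.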